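The question: in the step `COC(=O)Cc1cc[n:2][c:9]([N:5]=[N+:1]=[N-:4])c1>>COC(=O)Cc1cc[n:2]2[c:9](c1)[n:5][n:1][n:4]2`, which bonds change, where on the path does the transition state lie, and how high is the barrier?

Start with the groups on the reacting atoms. The azide group sits on C9, and its chain runs outward from C9 through N5 and N1 to N4. N1 carries the formal positive charge and N4 the formal negative charge. C9 is a ring carbon and the ring nitrogen N2 is bonded directly to it, so the azide group stands next to N2. N2 carries no substituent in the reactant: its only neighbours are C9 and a ring carbon bearing hydrogen. The other ring neighbour of C9 is also a carbon bearing hydrogen. The remaining substituent is a methylene group bearing the methyl ester, and it stands on the ring carbon opposite N2.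

The reactant has one ring, which is six-membered. The product has two rings, a five-membered one fused to the six-membered one. The new ring holds N2, C9, N5, N1 and N4.

The step drawn here, read from left to right, is an azide-tetrazole ring closure.

Comparing the two sides, one bond is new: N2-N4 forms, between the ring nitrogen and the end of the azide chain. Here, bond orders are Wiberg bond orders in the IAO basis and charges are IAO charges. By these computed orders, two further bonds stay in place and change in order: the order of C9-N5 goes up and that of N1-N4 goes down.

Three things are open. How far apart do N2 and N4 stand along the stretch of the path in which the bonds change? At which point of that stretch does the transition state lie? How high is it?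

For the heights, what follows is electronic energy at B3LYP-D3(BJ)/def2-SVP in the gas phase wherever nothing else is named, with each barrier counted from the minimum at the reactant end of the path.

The pair to watch is N2 and N4, which carry the new bond in the product. At 4% of the stretch of the path in which the bonds change the electronic energy at B3LYP-D3(BJ)/def2-SVP in the gas phase is 14.3 kcal/mol above the minimum at the reactant end of the path, with N2-N4 at 2.43 Å (bond order 0.10).

The next place to look at is the saddle point, again at the distance between these two nitrogen atoms. The transition state lies at 47% of the stretch of the path in which the bonds change. At 47% of the stretch of the path in which the bonds change the electronic energy at B3LYP-D3(BJ)/def2-SVP in the gas phase is 20.2 kcal/mol above the minimum at the reactant end of the path, with N2-N4 at 1.99 Å (bond order 0.44).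

The point at 47% of that stretch is not the path's end: its energy stands 19.5 kcal/mol above the minimum at the product end of the path. The step has a reaction energy of 0.7 kcal/mol in electronic energy between the minima at the two ends of the path at B3LYP-D3(BJ)/def2-SVP in the gas phase.

How high is the barrier of the step at each of the two levels? The climb comes out as a 20.2 kcal/mol barrier in electronic energy above the minimum at the reactant end of the path at B3LYP-D3(BJ)/def2-SVP in the gas phase, with a 19.8 kcal/mol barrier in electronic energy above the minimum at the reactant end of the path at ωB97M-V/def2-TZVP//B3LYP-D3(BJ)/def2-SVP in the gas phase beside it.

How far have the bond changes come at the transition state? Judged by how far the bond changes have come, the transition state is early.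

And how many stages does the path have? The path runs in one stage. This step's reaction energy is better taken from ωB97M-V/def2-TZVP, which on the same geometries gives -4.9 kcal/mol. In electronic energy the step is therefore downhill, not uphill.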